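`C/[CH:3]=[CH:2]/[CH:7]=[CH:4]/C#N.N#C[C:5]#[CH:1]`

What does exchanging the cyano group on C4 of the diene for a methoxy group do to the barrier of its cycloaddition with the alkyne `[CH:1]#[C:5]C#N`?

The two dienes are `C/[CH:3]=[CH:2]/[CH:7]=[CH:4]/C#N` and `C/[CH:3]=[CH:2]/[CH:7]=[CH:4]/OC`. Each carries a methyl group on C3 at one end and the varied group on C4 at the other end. The varied group thus sits directly on an atom that gains a bond. The alkyne carries its cyano group on C5, and C1 bears hydrogen. In both members two bonds form, C3-C5 and C4-C1, and the reacting atoms make a ring of six atoms at the transition state. C2-C7 rises to a double bond, while C3-C2 and C7-C4 drop to a single bond and C5-C1 drops from a triple to a double bond.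

The forecaster reasoned that the alkyne was strongly electron-poor and would want a diene whose occupied frontier orbital sat high. The forecaster expected the oxygen lone pair and the methyl group to raise that orbital in the methoxy diene and to shrink the frontier gap. It reasoned that the cyano group would pull that orbital down and widen the gap. The forecaster judged that the methoxy carbon bonding to C1 would be the poorer orbital pairing, and that C3 bonding to C5 would be the favourable pairing of the cyano member. The forecaster concluded that the methoxy member would have the lower barrier by a clear gap.

What follows is electronic energy at ωB97M-V/def2-TZVP on geometries from B3LYP-D3(BJ)/def2-SVP in the gas phase wherever nothing else is named, with each barrier counted from the separated molecules. The blind forecast that the methoxy member would have the lower barrier holds: the barrier in electronic energy above the separated molecules at ωB97M-V/def2-TZVP//B3LYP-D3(BJ)/def2-SVP in the gas phase for the cyano member, 20.3 kcal/mol, is higher than that for the methoxy member, 18.5 kcal/mol. As for the size of the gap, the blind forecast of 5.0 kcal/mol for the gap by which the methoxy member would lie below the other, both barriers taken in electronic energy above the separated molecules at ωB97M-V/def2-TZVP//B3LYP-D3(BJ)/def2-SVP in the gas phase, came out 3.2 kcal/mol too large. From one member to the other, the barrier in electronic energy above the separated molecules at ωB97M-V/def2-TZVP//B3LYP-D3(BJ)/def2-SVP in the gas phase of the cyano member lies 1.8 kcal/mol above that of the methoxy member.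

Now the two transition states. By bond order is meant the Wiberg bond order in the IAO basis, by charge the IAO charge, at B3LYP-D3(BJ)/def2-SVP. The varied group stands on C4, and the new bond at that atom is C4-C1. At the transition state of the cyano member, C4-C1 is further along than C3-C5, and C4-C1 is further along than C3-C5 at the transition state of the methoxy member. The transition state is early in both members. The two members are about the same in the share of its change in bond order that C3-C5 has made, the share of its change in bond order that C4-C1 has made and the charge on C5, all at the transition state.

The next atom to ask about is C4 itself, the carbon that bears the varied group. The charge on C4 at the transition state of the cyano member, -0.16 e, is more negative than that at the transition state of the methoxy member, 0.10 e. At the other end of the diene stands C3. The charge on C3 at the transition state of the methoxy member, -0.08 e, is more negative than that at the transition state of the cyano member, -0.05 e. On the alkyne, C1 is the partner of C4. The charge on C1 at the transition state of the methoxy member, -0.16 e, is more negative than that at the transition state of the cyano member, -0.13 e.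

The step ends in the six-membered rings `C[C@H]1C=C[C@@H](C#N)C=C1C#N` and `CO[C@@H]1C=C[C@H](C)C(C#N)=C1`. The reaction energy in electronic energy between the separate, relaxed molecules of the two sides at ωB97M-V/def2-TZVP//B3LYP-D3(BJ)/def2-SVP in the gas phase for the cyano member, -59.8 kcal/mol, is higher than that for the methoxy member, -61.6 kcal/mol. One further comparison of the two barriers remains. The barrier in electronic energy above the separated molecules at B3LYP-D3(BJ)/def2-SVP in the gas phase for the methoxy member, 11.8 kcal/mol, is lower than that for the cyano member, 14.1 kcal/mol.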